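In `CO[c:5]1o[cH:2][cH:9][cH:8]1.COC(=O)OC[CH:3]=[O:6]>>COC(=O)OC[C@@H:3]1[C@@H:2]2O[C@@:5](OC)([CH:8]=[CH:9]2)[O:6]1` I have to make two bonds, C2-C3 and C5-O6. Start with the drawing. C2 and C5 are the two ring carbons bonded to the ring oxygen of `CO[c:5]1[cH:8][cH:9][cH:2]o1`. C3 is the aldehyde carbon of `COC(=O)OC[CH:3]=[O:6]`, and O6 is its oxygen. C3 goes to C2, and O6 goes to C5. C3-O6 drops to a single bond. C2-C9 and C8-C5 drop to single bonds too, and C9-C8 rises to a double bond.

Now the one change. I replace the methoxy group on C5 with the acetamido group of `CC(=O)Nc1ccco1`. The aldehyde stays as it is. That puts the group directly on an atom that gains a bond. What does this do to the barrier? Which new bond does it touch? Where does the step end?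

I fix the convention now: unless the sentence names something else, read every energy as electronic energy at ωB97M-V/def2-TZVP on geometries from B3LYP-D3(BJ)/def2-SVP in the gas phase and every barrier as measured from the separated molecules. Each member's transition state is the exo one; the endo paths are not compared here. On the barrier, going from the methoxy member to the acetamido member raises the barrier in electronic energy above the separated molecules at ωB97M-V/def2-TZVP//B3LYP-D3(BJ)/def2-SVP in the gas phase by 2.1 kcal/mol, from 12.5 kcal/mol to 14.6 kcal/mol.

Next I look inside each transition state. Charges are IAO charges and bond orders are Wiberg bond orders in the IAO basis, at B3LYP-D3(BJ)/def2-SVP. The group sits on C5. The bond I ask about next is C5-O6. How far has it come in each member? The two members are about the same in the share of its change in bond order that C5-O6 has made, the charge on C2 and the charge on C3, all at the transition state. Now the atoms at its two ends. At the carbon, the charge on C5 at the transition state of the methoxy member, 0.48 e, is more positive than that at the transition state of the acetamido member, 0.41 e. At the oxygen, the charge on O6 at the transition state of the acetamido member, -0.60 e, is more negative than that at the transition state of the methoxy member, -0.57 e.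

Then the other new bond. C2 stands two bonds from C5, through the ring oxygen. How far has C2-C3 come? The share of its change in bond order that C2-C3 has made at the transition state of the acetamido member, 75%, is larger than that at the transition state of the methoxy member, 65%. Which of the two new bonds has come further within each member? At the transition state of the methoxy member, C2-C3 is further along than C5-O6. I put the same question to the acetamido member. C2-C3 is further along than C5-O6 at the transition state of the acetamido member. Where on the path do the two saddle points stand? The transition state is central in both members.

I go on to the end of the step. There, the reaction energy in electronic energy between the separate, relaxed molecules of the two sides at ωB97M-V/def2-TZVP//B3LYP-D3(BJ)/def2-SVP in the gas phase for the methoxy member, -8.4 kcal/mol, is lower than that for the acetamido member, -5.3 kcal/mol. I return to the barrier at the level of the geometries: the barrier in electronic energy above the separated molecules at B3LYP-D3(BJ)/def2-SVP in the gas phase for the methoxy member, 9.9 kcal/mol, and that for the acetamido member, 9.2 kcal/mol, are about the same.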